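Look first at what sits around the two reacting atoms. The amine `CCN1CCCC1` is a five-membered ring of four carbons and one nitrogen, with an ethyl group on that nitrogen. Its partner `CCBr` is a two-carbon chain with bromine at one end. Here is the step with its reacting atoms labelled: `CC[N:7]1CCCC1.C[CH2:6][Br:1]>>CC[N+:7]1([CH2:6]C)CCCC1.[Br-:1]`. N7 carries three carbon groups, and C6 carries a methyl group and Br1. N7-C6 forms and C6-Br1 breaks. Two neutral molecules go in, and a positively charged nitrogen compound and a bromide anion come out.

The step drawn here, read from left to right, is a Menshutkin reaction (an amine with an alkyl halide).

The forecaster reasoned that the ring holds two of the nitrogen's substituents back and keeps the lone pair accessible. The forecaster thought that the primary carbon would be open to attack from the back side. The forecaster also expected an ethyl carbon to react somewhat slower than a methyl carbon. The forecaster judged bromide a competent leaving group. The forecaster reasoned that a polar continuum would partly offset the charge separation at the saddle point. For the overall energy, the forecaster reasoned that the new nitrogen-carbon bond and the solvated ions should outweigh the lost carbon-bromine bond. The forecaster argued that the continuum would stabilise both ions heavily. The forecaster also reasoned that the large, soft bromide and the ammonium charge buried under four alkyl groups would limit the energy released.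

How high is the climb, then? To put a figure on it, barriers are counted from the separated molecules; the geometries were optimised in that medium too; unless something else is named they are given in electronic energy, in a conductor-like polarizable continuum model of acetonitrile, at ωB97M-V/def2-TZVP//B3LYP-D3(BJ)/ma-def2-SVP (with p functions on hydrogen). The calculation gives a barrier of 11.3 kcal/mol in electronic energy above the separated molecules at ωB97M-V/def2-TZVP//B3LYP-D3(BJ)/ma-def2-SVP (with p functions on hydrogen) in a conductor-like polarizable continuum model of acetonitrile. The blind forecast of 22.0 kcal/mol for the barrier in electronic energy above the separated molecules at ωB97M-V/def2-TZVP//B3LYP-D3(BJ)/ma-def2-SVP (with p functions on hydrogen) in a conductor-like polarizable continuum model of acetonitrile was 10.7 kcal/mol too high.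

A practical chemist next asks how much that figure depends on the method. Keep the same structures and change only the method: the barrier in electronic energy above the separated molecules in a conductor-like polarizable continuum model of acetonitrile, always with the saddle point and the minima on both sides as optimised at B3LYP-D3(BJ)/ma-def2-SVP (with p functions on hydrogen), comes to 5.2 kcal/mol at B3LYP-D3(BJ)/ma-def2-SVP (with p functions on hydrogen), 6.6 kcal/mol at B3LYP-D3(BJ)/def2-TZVP, 11.0 kcal/mol at ωB97X-D/def2-TZVP and 11.3 kcal/mol at ωB97M-V/def2-TZVP.

The solvent comes next, and three media are on offer. Take the first: going from the gas phase to a conductor-like polarizable continuum model of dichloromethane at B3LYP-D3(BJ)/ma-def2-SVP (with p functions on hydrogen), both on the geometries optimised in a conductor-like polarizable continuum model of acetonitrile, in electronic energy, lowers the barrier, counted from the separated molecules, by 6.5 kcal/mol. With the second, going from the gas phase to a conductor-like polarizable continuum model of acetonitrile at B3LYP-D3(BJ)/ma-def2-SVP (with p functions on hydrogen), both on the geometries optimised in a conductor-like polarizable continuum model of acetonitrile, in electronic energy, lowers the barrier, counted from the separated molecules, by 7.3 kcal/mol. And with the third, going from the gas phase to a conductor-like polarizable continuum model of water at B3LYP-D3(BJ)/ma-def2-SVP (with p functions on hydrogen), both on the geometries optimised in a conductor-like polarizable continuum model of acetonitrile, in electronic energy, lowers the barrier, counted from the separated molecules, by 7.5 kcal/mol.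

Where does the step lead? The path ends with a -30.3 kcal/mol reaction energy in electronic energy between the minima at the two ends of the path at B3LYP-D3(BJ)/ma-def2-SVP (with p functions on hydrogen) in a conductor-like polarizable continuum model of acetonitrile. The same path has a -28.6 kcal/mol reaction energy in electronic energy between the minima at the two ends of the path at ωB97M-V/def2-TZVP//B3LYP-D3(BJ)/ma-def2-SVP (with p functions on hydrogen) in a conductor-like polarizable continuum model of acetonitrile. The step also carries a -26.2 kcal/mol reaction energy in electronic energy between the separate, relaxed molecules of the two sides at ωB97M-V/def2-TZVP//B3LYP-D3(BJ)/ma-def2-SVP (with p functions on hydrogen) in a conductor-like polarizable continuum model of acetonitrile. The blind forecast of -10.0 kcal/mol for the reaction energy in electronic energy between the separate, relaxed molecules of the two sides at ωB97M-V/def2-TZVP//B3LYP-D3(BJ)/ma-def2-SVP (with p functions on hydrogen) in a conductor-like polarizable continuum model of acetonitrile was 16.2 kcal/mol too high.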